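`F[Si:5](F)(F)[CH2:6]/[CH:3]=[CH:4]/c1ccco1>>F[Si:5](F)(F)[C@@H:4](c1ccco1)[CH:3]=[CH2:6]`

`FC(F)(F)c1cccc(/[CH:4]=[CH:3]/[CH2:6][Si:5](F)(F)F)c1>>FC(F)(F)c1cccc([C@@H:4]([CH:3]=[CH2:6])[Si:5](F)(F)F)c1`

Each of the two reactions drawn here, read from left to right, is a 1,3-silyl shift of an allylsilane.

One difference between the two drawings: the group on C4. The 2-furyl member has a five-membered ring with one oxygen there, joined to C4 through the ring carbon next to that oxygen. The 3-(trifluoromethyl)phenyl member has a benzene ring there, with a trifluoromethyl group at the meta position relative to C4. Worth noting for later: the changed group sits directly on C4, a reacting atom, and the trifluoromethyl group stands out on the ring, away from the reacting atoms.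

The rest is shared. Each reactant has Si5 carrying three fluorines and bonded to the methylene carbon C6. C6 is bonded to C3, and C3 is double-bonded to C4, with the chain drawn trans across that double bond. In both reactions Si5-C4 forms and Si5-C6 breaks, which puts the silicon on the opposite end of the three-carbon chain. C3-C4 drops to a single bond and C6-C3 rises to a double bond. The three fluorines stay on silicon throughout.

Each product is again an allylsilane. C4 now holds silicon, one hydrogen, the ring and C3, and is drawn as a stereocentre with one configuration. C3 and C6 make up a terminal vinyl group, with C6 as its methylene end.

Gaps of 1.0 kcal/mol or less are left uncalled; each structure is the one optimised in the gas phase, with the solvent model added by a single-point calculation; the kind of energy and the level stay the same throughout: electronic energy, at B3LYP-D3(BJ)/def2-SVP; the zero of both barriers is the reactant at its lowest located minimum.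

The barriers in the gas phase are 47.5 kcal/mol for the 2-furyl member and 47.1 kcal/mol for the 3-(trifluoromethyl)phenyl member, a gap of 0.4 kcal/mol: too close to call.

The 2-furyl member comes to a barrier of 46.6 kcal/mol in a conductor-like polarizable continuum model of acetonitrile, the 3-(trifluoromethyl)phenyl member to one of 45.4 kcal/mol: the two lie 1.2 kcal/mol apart, and the 3-(trifluoromethyl)phenyl member has the lower barrier.

The barriers move by -0.9 kcal/mol for the 2-furyl member and by -1.7 kcal/mol for the 3-(trifluoromethyl)phenyl member between the gas phase and the conductor-like model of acetonitrile; with its sign, as the 3-(trifluoromethyl)phenyl member's barrier less the 2-furyl member's, the gap reads -0.4 kcal/mol and then -1.2 kcal/mol: a move of 0.8 kcal/mol.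

Across 257 counted pairs of 198 reactions in this class, the median size of a barrier's move is 1.1 kcal/mol, that of a gap's move 0.3 kcal/mol; 0.9 kcal/mol or less is the move of eight gaps in ten; taken over the 166 pairs whose gap is called in the gas phase: the same order in the conductor-like model of acetonitrile in 160, the other order in none, too close to call in 6; the class's count takes in this pair too.

As for a further pair of this class, the gap in the gas phase stands for the gap in the conductor-like model of acetonitrile, give or take 0.9 kcal/mol in eight cases of ten; a single barrier is another matter: its median move, 1.1 kcal/mol, is at least twice the gap's, 0.3 kcal/mol; none of these numbers says how accurate the continuum model is.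

Here the gap moves by 0.8 kcal/mol, which is within the allowance of 0.9 kcal/mol; too close to call in the gas phase, the pair's order is called in the conductor-like model of acetonitrile: the 3-(trifluoromethyl)phenyl member has the lower barrier.

How often such an estimate holds was counted on some computed cases of the class; for further cases it may hold less often.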